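In `C/[N+:1]([CH2-:5])=[CH:6]/C.N#CC[CH:2]=[CH2:7]>>C[N:1]1[CH2:5][C@@H:2](CC#N)[CH2:7][C@@H:6]1C`, C2 of the alkene `[CH2:7]=[CH:2]CC#N` bears a cyanomethyl group, C7 is a methylene end, and the dipole `[CH2-:5]/[N+:1](C)=[CH:6]\C` carries one methyl group on N1 and another on C6. Two new bonds, C6-C7 and C5-C2, form, while C6-N1 and C7-C2 each drop to a single bond. The product `C[C@H:6]1[CH2:7][C@H:2](CC#N)[CH2:5][N:1]1C` has a five-membered ring. The one change swaps the cyanomethyl group for a methoxy group, in the alkene `[CH2:7]=[CH:2]OC`. The oxygen of that group is bonded directly to C2, an atom that gains a bond, whereas in the cyanomethyl group a saturated carbon stands between C2 and the cyano group.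

From these structures the forecaster reasoned that the dipole would be an electron-rich partner with a high-lying occupied orbital. The barrier should then depend on how well the empty orbital of the alkene could receive electron density. The cyano group was expected to lower that orbital somewhat through its inductive pull. The oxygen on C2 should donate its lone pair and raise the orbital. The forecaster argued that C5 would have to bond to a carbon made electron-rich by that oxygen, a mistaken premise, since the oxygen enriches the far carbon, C7, rather than C2. The forecaster concluded that the cyanomethyl member would have the lower barrier, and it guessed a size for the gap.

Unless something else is named, an energy here is an electronic energy at ωB97M-V/def2-TZVP on geometries from B3LYP-D3(BJ)/def2-SVP in the gas phase and a barrier is counted from the separated molecules. The blind forecast that the cyanomethyl member would have the lower barrier holds: the barrier in electronic energy above the separated molecules at ωB97M-V/def2-TZVP//B3LYP-D3(BJ)/def2-SVP in the gas phase for the methoxy member, 5.5 kcal/mol, is higher than that for the cyanomethyl member, -0.3 kcal/mol. In the calculation, the barrier in electronic energy above the separated molecules at ωB97M-V/def2-TZVP//B3LYP-D3(BJ)/def2-SVP in the gas phase of the cyanomethyl member lies 5.8 kcal/mol below that of the methoxy member. Concerning the size of that gap, the blind forecast of 4.0 kcal/mol for the gap by which the cyanomethyl member would lie below the other, both barriers taken in electronic energy above the separated molecules at ωB97M-V/def2-TZVP//B3LYP-D3(BJ)/def2-SVP in the gas phase, came out 1.8 kcal/mol too small, which counts as a hit.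

The transition states come next. The bond orders are of Wiberg's kind, in the IAO basis, at B3LYP-D3(BJ)/def2-SVP. The varied group stands on C2, and the bond to ask about at that atom is C5-C2. The two members are about the same in the C5-C2 distance, the share of its change in bond order that C6-C7 has made and the share of its change in bond order that C5-C2 has made, all at the transition state. The other forming bond is C6-C7, at the methylene end of the alkene. C6-C7 at the transition state of the cyanomethyl member, 2.43 Å, is longer than that bond at the transition state of the methoxy member, 2.36 Å. Each member also has its own pair of forming bonds to set side by side. C6-C7 at the transition state of the cyanomethyl member, 2.43 Å, is shorter than C5-C2, 2.51 Å, and C6-C7 and C5-C2 are about equally far along at the transition state of the cyanomethyl member. C5-C2 at the transition state of the methoxy member, 2.50 Å, is longer than C6-C7, 2.36 Å, and C6-C7 and C5-C2 are about equally far along at the transition state of the methoxy member. The transition state is early in both members.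

Now the end of the path. The reaction energy in electronic energy between the separate, relaxed molecules of the two sides at ωB97M-V/def2-TZVP//B3LYP-D3(BJ)/def2-SVP in the gas phase for the cyanomethyl member, -73.2 kcal/mol, is lower than that for the methoxy member, -68.1 kcal/mol. For the same pair, the barrier in electronic energy above the separated molecules at B3LYP-D3(BJ)/def2-SVP in the gas phase for the cyanomethyl member, -3.8 kcal/mol, is lower than that for the methoxy member, 1.9 kcal/mol. Does the C6-C7 distance at the transition state go along with the barrier here?

In this pair the lower barrier in electronic energy above the separated molecules at ωB97M-V/def2-TZVP//B3LYP-D3(BJ)/def2-SVP in the gas phase goes with the longer C6-C7 distance at the transition state.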